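`C[Si](C)(C)CCC[S@H+:3][SiH2-:5]>>C[Si](C)(C)CCC[S:3][SiH3:5]`

`COc1cccc(CC[S@@H+:3][SiH2-:5])c1>>COc1cccc(CC[S:3][SiH3:5])c1`

As drawn, from left to right, either reaction is a shift of a hydrogen from sulfur to silicon in the Lewis adduct of a silylene with a single thiol molecule, the second half of the insertion into the S-H bond, computed in the gas phase.

The single change between the two structures is the group at the outer end of the chain on sulfur. The (trimethylsilyl)methyl member has a methylene there that carries a silicon with three methyl groups; the 3-methoxyphenyl member has a benzene ring with a methoxy group meta to the chain. Everything else is shared. In each reactant, S3 carries the chain, H3 and Si5, and has a formal positive charge; Si5 carries two hydrogens besides S3 and has a formal negative charge. In both reactions the Si5-H3 bond forms and the S3-H3 bond breaks, so H3 passes from S3 to Si5. S3 and Si5 are joined by a single line on both sides of the arrow. Counting out from S3, the chain runs through two methylene carbons, and the changed group hangs on the second of them. It therefore sits on no reacting atom and on no atom next to one, but further off. The products are neutral silyl sulfides: S3 has two bonds, one to the chain and one to Si5, and Si5 carries three hydrogens, the former H3 among them.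

No structure is optimised anew for either level: the geometries are those of B3LYP-D3(BJ)/def2-SVP; no lower barrier is named where the two lie within 1.0 kcal/mol; a barrier means, for both members, the height above the reactant at its lowest located minimum; every barrier below is an electronic energy in the gas phase.

At M06-2X/def2-TZVP the calculation gives 18.4 kcal/mol for the (trimethylsilyl)methyl member and 19.5 kcal/mol for the 3-methoxyphenyl member; between the two lies a gap of 1.1 kcal/mol, the (trimethylsilyl)methyl member being the lower.

At ωB97M-V/def2-TZVP one finds a barrier of 19.6 kcal/mol for the (trimethylsilyl)methyl member and of 20.7 kcal/mol for the 3-methoxyphenyl member: the (trimethylsilyl)methyl member has the lower barrier, by 1.1 kcal/mol.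

Going from M06-2X/def2-TZVP to ωB97M-V/def2-TZVP, the barrier of the (trimethylsilyl)methyl member moves by +1.2 kcal/mol, that of the 3-methoxyphenyl member by +1.2 kcal/mol: taken as the 3-methoxyphenyl member's barrier less the (trimethylsilyl)methyl member's, the gap is +1.1 kcal/mol before the change and after, the same to the tenth.

Across 123 counted pairs of 117 reactions in this class, the median size of a barrier's move is 1.1 kcal/mol, that of a gap's move 0.1 kcal/mol; 0.3 kcal/mol or less is the move of eight gaps in ten; where the gap is called at M06-2X/def2-TZVP, in 61 pairs, the order holds at ωB97M-V/def2-TZVP in 57, turns in none and is too close to call in 4; this pair is one of those counted.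

As for a further pair of this class, carry the gap over from M06-2X/def2-TZVP to ωB97M-V/def2-TZVP unchanged and allow 0.3 kcal/mol, which covers eight cases of ten; a single barrier is another matter: its median move, 1.1 kcal/mol, is at least twice the gap's, 0.1 kcal/mol; how true either level is lies outside these numbers.

For this pair the gap's move is 0.0 kcal/mol: within the 0.3 kcal/mol that covers eight cases of ten; the order of the two holds, with the (trimethylsilyl)methyl member the lower at M06-2X/def2-TZVP as at ωB97M-V/def2-TZVP.

How often such an estimate holds was counted on some computed cases of the class; for further cases it may hold less often.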